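What barrier and what transition state does the step `COC(OC)[C:1](=[O:8])[C:6]1=[C:3]([CH3:7])CCC1>>COC(OC)/[C:1]([OH:8])=[C:6]1\CCC[C:3]1=[CH2:7]` have? On seeing these structures the forecaster thought that H7 would have to pass through a cyclic transition state, partly bonded to both C7 and O8. As drawn, from left to right, this step is a [1,5] sigmatropic shift of hydrogen from a methyl group, cis to the carbonyl group, to the oxygen of an enone or enal, giving a dienol.

In the reactant, C1 carries the carbonyl oxygen O8 and the carbon with the two methoxy groups, and it is joined to the ring carbon C6. C6 is double-bonded to C3, and C3 bears the methyl carbon C7. In the product, the former H7 sits on O8, C1 is double-bonded to C6 and C3 is double-bonded to C7, while C3-C6 and C1-O8 have become single bonds. The H7-O8 bond forms and the H7-C7 bond breaks.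

The forecaster reasoned that the strong carbon-hydrogen bond and the partly linear path of the hydrogen would make the shift costly. The forecaster judged that the ring substituents and the acetal group would do little to help the transition state. The forecaster expected the dienol to lie above the starting ketone, with a carbon-oxygen double bond traded for a weaker carbon-carbon double bond. These costs should show in the barrier. The forecaster pictured the breaking H7-C7 bond stretched beyond its normal length. The forming H7-O8 bond should still be longer than a normal hydroxyl bond. The forecaster reasoned that the energy demand of the step would push the transition state toward the product side, and that the symmetry of the hydrogen shift would keep the hydrogen near the midpoint. The forecaster concluded that the transition state would be central.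

Now the calculation. Unless something else is named, an energy here is an electronic energy at ωB97M-V/def2-TZVP on geometries from B3LYP-D3(BJ)/def2-SVP in the gas phase and a barrier is counted from the reactant at its lowest located minimum. The overall balance of the step is a reaction energy that comes to 11.2 kcal/mol between the reactant and the product, each at its lowest located minimum, in electronic energy at ωB97M-V/def2-TZVP//B3LYP-D3(BJ)/def2-SVP in the gas phase. The climb to the transition state comes out as a 32.8 kcal/mol barrier above the reactant at its lowest located minimum, in electronic energy at ωB97M-V/def2-TZVP//B3LYP-D3(BJ)/def2-SVP in the gas phase. The blind forecast of 33.0 kcal/mol for the barrier in electronic energy above the reactant at its lowest located minimum at ωB97M-V/def2-TZVP//B3LYP-D3(BJ)/def2-SVP in the gas phase was 0.2 kcal/mol too high, which counts as a hit.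

How is the hydrogen placed at that point? The breaking bond starts with H7-C7 at 1.09 Å at the reactant end of the path and stands at H7-C7 at 1.41 Å at the transition state. The forecast of 1.40 Å for H7-C7 was 0.01 Å too short, which counts as a hit. The forming bond ends with H7-O8 at 0.97 Å at the product end of the path and stands at H7-O8 at 1.23 Å at the transition state. The forecast of 1.24 Å for H7-O8 was 0.01 Å too long, which counts as a hit.

The optimised structure has a single imaginary frequency of 1743i cm-1. Of the stretching of the two forming and breaking bonds in the imaginary mode, H7-O8 makes up 54%, and of the stretching of the two forming and breaking bonds in the imaginary mode, H7-C7 makes up 46%.

By bond order is meant the Wiberg bond order in the IAO basis, by charge the IAO charge, at B3LYP-D3(BJ)/def2-SVP. The two bonds to the hydrogen show a bond order of 0.43 for H7-O8 at the transition state and a bond order of 0.42 for H7-C7. The carbon framework shows a bond order of 1.38 for C7-C3, a bond order of 1.37 for C6-C1 and a bond order of 1.35 for C3-C6. The carbonyl group has a bond order of 1.39 for C1-O8.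

The migrating atom appears with H7 with a charge of 0.17 e at the reactant end of the path and H7 with a charge of 0.27 e at the transition state. The carbon it leaves appears with C7 with a charge of -0.40 e at the reactant end of the path and C7 with a charge of -0.46 e at the transition state. The oxygen that receives it appears with O8 with a charge of -0.41 e at the reactant end of the path and O8 with a charge of -0.43 e at the transition state.

How far have the bonds come? H7-C7 has covered 57% of the way to its product bond order, and H7-O8 has covered 52% of the way to its product bond order. The two forming and breaking bonds have made 55% of their change in bond order on average. The same structure has a synchronicity of 0.96 at the transition state. H7-C7 and H7-O8 are about equally far along at the transition state, and along the path the bonds change in one stage. As for the look of the transition state, the blind forecast that the transition state would be central holds: this is a central transition state.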